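The question is this: along the path of `C[C:2]1=[C:3](N)[C@@H:6]([O:8]O)C1>>C[C@@:2]1([O:8]O)C[CH:6]=[C:3]1N`, which bonds change, where does the transition state lie and how high is the barrier?

Start at the reactant end, with `C[C:2]1=[C:3](N)[C@@H:6]([O:8]O)C1`. This molecule is built on a four-membered carbon ring with one double bond, which joins C2 and C3. C2 carries a methyl group and C3 carries an amino group. Next to C3 in the ring stands C6, which holds one hydrogen and the hydroperoxy group, bonded through O8. The fourth ring atom is a methylene carbon, and it links C6 back to C2. Neither structure carries a formal charge.

The other end of the path is `C[C@@:2]1([O:8]O)C[CH:6]=[C:3]1N`. The two structures are isomers, and the ring is again four-membered. The methyl group stays on C2 and the amino group stays on C3. O8 now sits on C2, which bears no hydrogen, while C6 keeps its hydrogen. O8 also keeps the second oxygen of the group.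

Setting the two drawings side by side gives four changes. C2-O8 forms. C6-O8 breaks. C3-C2 drops to a single bond. C6-C3 rises to a double bond. At the transition state the reacting atoms form a ring of four atoms.

Now for the path itself. Bond orders are Wiberg bond orders in the IAO basis. Unless something else is named, an energy here is an electronic energy at B3LYP-D3(BJ)/def2-SVP in the gas phase, and a barrier is counted from the minimum at the reactant end of the path. The path runs in one stage. The atom to watch is O8, with its two distances, one to C6 and one to C2. At 1% of the stretch of the path in which the bonds change the electronic energy at B3LYP-D3(BJ)/def2-SVP in the gas phase is 29.2 kcal/mol above the minimum at the reactant end of the path, with C2-O8 at 2.47 Å (bond order 0.05), C6-O8 at 1.50 Å (0.87).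

Where does the transition state lie? The transition state lies at 48% of the stretch of the path in which the bonds change.

How far have the bonds changed by then? The two forming and breaking bonds have made 48% of their change in bond order at the transition state, on average: by that measure (under 40% early, over 60% late) it is central; where it lies on the way, in per cent of the stretch, is another measure.

The bonds to read next are C2-O8 and C6-O8. At 50% of the stretch of the path in which the bonds change the electronic energy at B3LYP-D3(BJ)/def2-SVP in the gas phase is 56.6 kcal/mol above the minimum at the reactant end of the path, with C2-O8 at 2.23 Å (bond order 0.33), C6-O8 at 2.23 Å (0.34). At 50% of that stretch the path is not yet at its end: the energy there lies 56.3 kcal/mol above the minimum at the product end of the path. The step has a reaction energy of 0.3 kcal/mol in electronic energy between the minima at the two ends of the path at B3LYP-D3(BJ)/def2-SVP in the gas phase.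

How high is the barrier? The calculation gives a barrier in electronic energy above the minimum at the reactant end of the path at B3LYP-D3(BJ)/def2-SVP in the gas phase that comes to 56.6 kcal/mol. Beside it stands a barrier in electronic energy above the minimum at the reactant end of the path at ωB97M-V/def2-TZVP//B3LYP-D3(BJ)/def2-SVP in the gas phase that comes to 60.4 kcal/mol.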